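Read as drawn, the step `C=[C:1]1[C:8](C)=[C:6](N)C[NH:7]1>>C=[C:1]=[C:8](C)[C@@:6]1(N)C[NH:7]1` has an amino group on C6, a methyl group on C8 and a terminal methylene group doubly bonded to C1. Its class: steps of two public data sets, computed anew, in which bonds between the same elements form, break and change their order in the same pattern. The reactant `C=[C:1]1[NH:7]C[C:6](N)=[C:8]1C` is a five-membered ring of one nitrogen and four carbons, and running round it one meets N7, C1, C8, C6 and an unlabelled ring methylene carbon that closes back onto N7. N7 carries one hydrogen and is singly bonded to C1 and to that ring methylene carbon. C1 bears no hydrogen: it is the ring end of the exocyclic double bond and is singly bonded to C8. C6 and C8 share the double bond within the ring, and neither bears hydrogen. Each nitrogen stands on a carbon of a double bond: N7 on C1, the amino nitrogen on C6. Across the arrow, N7 is bonded to C1 on the reactant side and to C6 on the product side. The N7-C6 bond forms and the N7-C1 bond breaks; C6-C8 drops to a single bond and C1-C8 rises to a double bond. At the saddle point the reacting atoms N7, C1, C8 and C6 form a ring of four atoms. The product `C=[C:1]=[C:8](C)[C@@:6]1(N)C[NH:7]1` has a new aziridine ring, made up of N7, C6 and the ring methylene carbon, and a new allene unit running from the terminal methylene carbon through C1 to C8. C6 now bears the amino group and the bond to C8 beside its two ring bonds, C8 keeps its methyl group, C1 bears only its two double bonds, and N7 keeps its hydrogen. Barriers from the minimum at the reactant end of the path, in electronic energy, in the gas phase, on geometries optimised at B3LYP-D3(BJ)/def2-SVP. 90.3 kcal/mol at M06-2X/def2-TZVP, 89.0 kcal/mol at ωB97M-V/def2-TZVP: this step's barrier moves by -1.3 kcal/mol between the two. For that change the class's median is -1.5 kcal/mol over 181 steps computed alike; eight of ten lie between -2.2 kcal/mol and -0.9 kcal/mol; this step lies inside that span. What to allow for on a next step of this class computed alike: 0.7 kcal/mol around the barrier at M06-2X/def2-TZVP with the class's median added, as in eight of ten or more of these steps. For this step the sum is 88.8 kcal/mol and the barrier at ωB97M-V/def2-TZVP 89.0 kcal/mol: 0.2 kcal/mol apart, within the allowance; taken as it is, the barrier at M06-2X/def2-TZVP misses that at ωB97M-V/def2-TZVP by 1.3 kcal/mol; this step is one of the 181 steps counted.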